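In `C[CH:6]=[O:8].C[NH:5][CH3:1]>>C[N:5]=[CH2:1].C[CH2:6][OH:8]`, a methyl group sits on the carbonyl carbon C6 of acetaldehyde, and N5 of dimethylamine bears a methyl group beside the methyl carbon C1. A carbon-hydrogen bond forms, a hydrogen-oxygen bond forms, a carbon-hydrogen bond breaks, a hydrogen-nitrogen bond breaks, a carbon-nitrogen single bond becomes a double bond and a carbon-oxygen double bond becomes a single bond: this step and the other members of its class, steps that start from two molecules, taken from a public data set and computed anew, share this pattern of bonds. Membership goes by the changing bonds and by which of them share an atom, not by what else the molecules bear; the largest member has 9 non-hydrogen atoms.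

Acetaldehyde `C[CH:6]=[O:8]` is the partner that takes up hydrogen: besides its methyl group, C6 bears one hydrogen and a double bond to O8, and O8 bears nothing else. Dimethylamine `C[NH:5][CH3:1]` is a secondary amine that gives up two hydrogens from neighbouring atoms, H5 from N5 and H1 from C1, one of the three hydrogens drawn on that carbon. Neither molecule bears a formal charge. H1 passes from C1 to C6: the H1-C1 bond breaks and the C6-H1 bond forms. H5 passes from N5 to O8: the H5-N5 bond breaks and the O8-H5 bond forms. C1-N5 rises to a double bond, and C6-O8 drops to a single bond. At the saddle point the reacting atoms C6, H1, C1, N5, H5 and O8 form a ring of six atoms. The products are the imine `[CH2:1]=[N:5]C`, whose N5 now bears no hydrogen, and ethanol `C[CH2:6][OH:8]`, whose C6 now bears a second hydrogen and whose O8 is now a hydroxyl oxygen.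

The geometries come from B3LYP-D3(BJ)/def2-SVP; the barriers, electronic energies in the gas phase, count from the separated molecules. 35.4 kcal/mol at M06-2X/def2-TZVP, 36.9 kcal/mol at ωB97M-V/def2-TZVP: this step's barrier moves by +1.5 kcal/mol between the two. Over 47 steps of the class, computed alike, that change has a median of +1.3 kcal/mol; its middle eight tenths run from +0.7 kcal/mol to +2.2 kcal/mol: this step lies inside that span. The barrier at ωB97M-V/def2-TZVP of a next step computed alike is estimated by its barrier at M06-2X/def2-TZVP with the class's median added, give or take 0.9 kcal/mol: in the class itself that held for eight of ten or more of the steps. This step's own barriers, 35.4 kcal/mol at M06-2X/def2-TZVP and 36.9 kcal/mol at ωB97M-V/def2-TZVP, differ by 1.5 kcal/mol; with the median added the sum reads 36.7 kcal/mol and misses by 0.2 kcal/mol: within the allowance. This step is one of the 47 steps counted.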